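`CC(=O)[CH2:9][C@@H:1](C(F)(F)F)[O:3][C:2](C)=[O:5]>>CC(=O)/[CH:9]=[CH:1]\C(F)(F)F.C[C:2](=[O:3])[OH:5]`

`CC(=O)[CH2:9][C@H:1](c1ccccc1)[O:3][C:2](C)=[O:5]>>CC(=O)/[CH:9]=[CH:1]\c1ccccc1.C[C:2](=[O:3])[OH:5]`

The pair shown is made of two reactions of a single class: each time, from left to right as drawn, an ester pyrolysis (syn elimination of an acid from a carboxylic or carbonic ester).

The trifluoromethyl member and the phenyl member share the same frame on the left-hand side, a single molecule that is both a ketone and an ester. C9 is a methylene carbon joined to the ketone carbonyl carbon and to C1. C1 carries the ester oxygen O3, and O3 is joined to C2, the ester carbonyl carbon, which holds O5 by a double bond. One of the two hydrogens on C9 is named H9. The right-hand side of each reaction has two molecules: an unsaturated ketone, which holds C9 and C1, and acetic acid, which holds C2, O3, O5 and H9. In both reactions H9-O5 forms as a new bond, while C9-H9 breaks and C1-O3 breaks. C9-C1 rises to a double bond, O3-C2 rises to a double bond, and C2-O5 drops to a single bond. The one group that is changed stands on C1: the trifluoromethyl member has a carbon bearing three fluorines there, and the phenyl member has a benzene ring joined through one of its carbons. On the left-hand side that group sits directly on C1, an atom whose bonds change, with C9 and O3 as its neighbours on that carbon. On the right-hand side it sits on C1 at one end of the new double bond, in the ketone, and the acid carries no part of it.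

Reaction energies are ranked with their signs, the more negative being the lower, and not ranked at 1.0 kcal/mol or less apart; the four numbers rest on the structures optimised at B3LYP-D3(BJ)/def2-SVP, on which the harmonic frequencies are computed at the same level; right-hand side less left-hand side, taken between the separate, relaxed molecules of the two sides: that is either member's reaction energy; neither the level nor the medium changes: each number is a reaction energy at B3LYP-D3(BJ)/def2-SVP in the gas phase; the conditions behind a free energy are an ideal gas at 1 atm for each molecule, and 298.15 K; two product molecules have more free motion than the one reactant had, and only the free energy counts that gain of entropy.

For the reaction energy in electronic energy the calculation returns 25.8 kcal/mol for the trifluoromethyl member and 17.2 kcal/mol for the phenyl member; the phenyl member's reaction energy is the lower of the two, by 8.6 kcal/mol.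

In free energy the reaction energy of the trifluoromethyl member is 11.0 kcal/mol and that of the phenyl member 2.5 kcal/mol, so that the phenyl member lies 8.5 kcal/mol lower.

The difference, the phenyl member's reaction energy less the trifluoromethyl member's, is itself a reaction energy: that of a formal exchange, the phenyl member's reaction run forwards and the trifluoromethyl member's run backwards.

The trifluoromethyl member's reaction energy shifts by -14.8 kcal/mol between electronic energy and free energy; the phenyl member's shifts by -14.7 kcal/mol; the difference between the two changes by 0.1 kcal/mol, from -8.6 kcal/mol to -8.5 kcal/mol.

Within the class (204 counted pairs from 220 reactions), the median sizes are 14.7 kcal/mol for the shift of a reaction energy and 0.6 kcal/mol for the change of a difference; in eight pairs out of ten the change stays at 1.1 kcal/mol or less; ranking is possible in electronic energy for 128 pairs: in free energy the ranking comes out the same in 111, opposite in none, too close to call in 17; this pair was itself counted for the class.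

If a further pair from the class is to be judged, estimate the difference in free energy by the one in electronic energy; eight times out of ten the two lie within 1.1 kcal/mol; in 111 of the 128 ranked pairs the lower member stays the same; a difference changes by 0.6 kcal/mol in the median, a reaction energy on its own shifts by 14.7 kcal/mol: at least twice as much; agreement between the two settings is counted; the accuracy of the harmonic treatment is a separate matter.

This pair: a change of 0.1 kcal/mol in the difference, within the 1.1 kcal/mol that covers eight pairs in ten; and the phenyl member keeps the lower reaction energy from electronic energy to free energy.

How often such an estimate holds was counted on some computed cases of the class; for further cases it may hold less often.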